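As a bench chemist I start with what hangs on the reacting atoms in `Clc1ccccc1[C:6]([CH:2]=[C:5]=[O:9])=[O:7].C[C:4](C(F)(F)F)=[O:8]>>C[C@@:4]1(C(F)(F)F)[O:7][C:6](c2ccccc2Cl)=[CH:2][C:5](=[O:9])[O:8]1`. On the first partner, C6 carries the ortho-chlorophenyl ring and the carbonyl oxygen O7. C6 is joined through C2, which bears one hydrogen, to C5, the central carbon of the ketene, and O9 sits on C5. On the second partner, C4 carries a methyl group, a trifluoromethyl group and the carbonyl oxygen O8.

As drawn, from left to right, this step is a [4+2] cycloaddition of an alpha-oxoketene with a carbonyl compound to a 1,3-dioxin-4-one.

Two bonds form, O7-C4 and C5-O8. Along the way C4-O8, O7-C6 and C2-C5 each drop to a single bond, and C6-C2 rises to a double bond. The product has a six-membered ring. In that product C4 carries O7 and O8 along with its methyl and trifluoromethyl groups, while C6 keeps its chlorophenyl ring.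

From the structures the forecaster expected C5-O8 to change before O7-C4, since it judged C5 the most reactive point in the system. It reasoned that electron flow from O8 into the ketene would turn on O7 as a nucleophile. The forecaster pictured a single continuous ring closure in one stage, with no charged intermediate. The forecaster reasoned that a highly reactive ketene and a favourable ring closure should give a central transition state. The forecaster reasoned that the ketone partner and its trifluoromethyl group on C4 should set the height of the barrier.

Now for the path itself, and the terms it is told in. For the energies, barriers are counted from the complex of the two partners; unless something else is named they are given in electronic energy, in the gas phase, at B3LYP-D3(BJ)/def2-SVP. Bond orders are Wiberg bond orders in the IAO basis and charges are IAO charges.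

Look first at O7-C4 and C5-O8 on the climb: at 24% of the stretch of the path in which the bonds change the electronic energy at B3LYP-D3(BJ)/def2-SVP in the gas phase is 4.3 kcal/mol above the complex of the two partners, with O7-C4 at 2.20 Å (bond order 0.13), C5-O8 at 2.29 Å (0.10).

Where does the transition state lie? The transition state lies at 46% of the stretch of the path in which the bonds change. The blind forecast that the transition state would be central does not hold: judged by how far the bond changes have come, the transition state is early.

The calculation arrives at a barrier in electronic energy above the complex of the two partners at B3LYP-D3(BJ)/def2-SVP in the gas phase that comes to 5.4 kcal/mol. A second level of theory gives a barrier in electronic energy above the complex of the two partners at ωB97M-V/def2-TZVP//B3LYP-D3(BJ)/def2-SVP in the gas phase that comes to 8.9 kcal/mol. As for the height, the blind forecast of 18.0 kcal/mol for the barrier in electronic energy above the complex of the two partners at B3LYP-D3(BJ)/def2-SVP in the gas phase came out 12.6 kcal/mol too high.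

Do O7-C4 and C5-O8 change one after the other? The blind forecast that C5-O8 would change before O7-C4 along the path does not hold: along the path O7-C4 and C5-O8 change together. O7-C4 and C5-O8 are about equally far along at the transition state. Further along, O7-C4 reaches half of its change at 66% of the stretch of the path in which the bonds change, and C5-O8 reaches half of its change at 67% of that stretch.

Now the profile as a whole: the blind forecast that the path would run in one stage holds: the path runs in one stage.

Back to O7-C4 and C5-O8: at 50% of the stretch of the path in which the bonds change the electronic energy at B3LYP-D3(BJ)/def2-SVP in the gas phase is 5.3 kcal/mol above the complex of the two partners, with O7-C4 at 2.00 Å (bond order 0.28), C5-O8 at 2.00 Å (0.26).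

The point at 50% of that stretch is not the path's end: its energy stands 29.2 kcal/mol above the minimum at the product end of the path. The step has a reaction energy in electronic energy between the minima at the two ends of the path at B3LYP-D3(BJ)/def2-SVP in the gas phase that comes to -23.9 kcal/mol.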